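The forecaster reasoned that this would be a four-centre exchange, with the carbon-carbon bond of the acid adding across the carbonyl group of the other partner. Let us put the two reactants on the board: `NO[C:3](N)=[O:6]` and `C[CH2:8][C:2](=O)O`. The product is one molecule, `C[CH2:8][C:3](N)(ON)[O:6][C:2](=O)O`. Reading the drawings, C8-C3 forms, C2-O6 forms and C8-C2 breaks. C3-O6, drawn double in the reactant, drops to a single bond in the product. The reacting atoms C8, C2, O6 and C3 form a ring of four atoms at the transition state.

Now the reasoning from the structures alone. The forecaster argued that a primary alkyl group has no lone pair and no pi system that could support it while it sits between two carbons. It reasoned that C8 would therefore have to move with its old bond largely given up and its new bond only partly made. The forecaster thought that C3 would be deactivated toward attack by donation from its amino and aminooxy groups, and that C2 would be softened likewise by its hydroxyl group. It expected the four-membered array to add a further geometric penalty, so the barrier should be high in its view. For the geometry, the forecaster judged oxygen attack on the acid carbon to be the easier part of the exchange, so it expected C2-O6 to have closed up a good deal. It expected C8-C2 to be stretched clearly beyond a normal single bond. The forecaster pictured bond making and bond breaking as comparably progressed, so it guessed a central transition state.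

The saddle point and the energies are the RGD1 data set's: electronic energies at B3LYP-D3/TZVP in the gas phase, each side as the set optimised it, each molecule on its own. The set assigned the saddle point to this reaction with a trained classifier and reports no path followed from it at a DFT level. Bond orders (Wiberg, IAO basis) and IAO charges are ours, at B3LYP-D3(BJ)/def2-SVP on the set's geometries.

We take the geometry of the four-membered ring to begin with. On the oxygen side, the optimised saddle point has a C2-O6 distance of 1.54 Å at the transition state. For this forming bond, the forecast of 1.85 Å for C2-O6 came out 0.31 Å too long. On an adjacent edge of the ring we find a C8-C2 distance of 2.15 Å. The forecast of 2.15 Å for C8-C2 came out exactly right, which counts as a hit. The remaining new contact shows up as a C8-C3 distance of 2.27 Å.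

Next we ask how far each bond has changed, in bond-order terms. At the saddle point we have C2-O6 with a bond order of 0.67 and C8-C3 with a bond order of 0.27. Expressed as shares: C2-O6 has made 63% of its change in bond order, and C8-C3 has made 28% of its change in bond order. For the two forming bonds, then, C2-O6 is further along than C8-C3 at the transition state. The breaking bond gets its own line on the board: C8-C2 has made 62% of its change in bond order at the transition state. The old carbonyl bond appears as C3-O6 with a bond order of 1.09. Averaging over the ring, the three forming and breaking bonds have made 51% of their change in bond order on average. As to where the saddle point sits between the two sides, the blind forecast that the transition state would be central holds: this is a central transition state.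

That leaves the energies. Between reactants and product the calculation gives a reaction energy that comes to 11.0 kcal/mol. For the way back we write down a reverse barrier above the product that comes to 76.4 kcal/mol. In the forward direction the computed climb is a barrier of 87.4 kcal/mol above the separate reactants. On that height, the blind forecast of 62.0 kcal/mol for the barrier came out 25.4 kcal/mol too low.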